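Take the bonds to be made and broken in `C/[N+:2]([CH2-:5])=[CH:3]/C#N.FC(F)(F)C(F)(F)[CH:6]=[CH2:1]>>C[N:2]1[CH2:5][C@H:6](C(F)(F)C(F)(F)F)[CH2:1][C@H:3]1C#N`: C3-C1 and C5-C6 form, and C1-C6 drops to a single bond. What are you looking at on the left of the arrow? One partner is `C/[N+:2]([CH2-:5])=[CH:3]/C#N`. Read it atom by atom: C5 is a methylene end with a negative formal charge, N2 bears the methyl group and a positive formal charge, and N2 is drawn with a double bond to C3, which carries the cyano group and one hydrogen. The other partner is `FC(F)(F)C(F)(F)[CH:6]=[CH2:1]`, an alkene. Its C1 is a methylene end, and its C6 carries one hydrogen and the pentafluoroethyl group.

Which end meets which? You can read that off the product, `C[N:2]1[CH2:5][C@H:6](C(F)(F)C(F)(F)F)[CH2:1][C@H:3]1C#N`. It is a five-membered ring with one nitrogen. Walk round it and you pass N2, C5, C6, C1 and C3, and then you are back at N2. So the methylene end C1 ends up bonded to C3, the carbon with the cyano group, and C6, the carbon with the pentafluoroethyl group, ends up bonded to the methylene end C5.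

What has become of the formal charges? The product has none: N2 is a neutral ring nitrogen with three single bonds, to the methyl group, to C5 and to C3. Now look at the substituents: the cyano group is on C3, the pentafluoroethyl group is on C6, and C1 lies between those two carbons in the ring. C3 and C6 are both stereocentres as drawn, and each bears one hydrogen. The saddle point of this step has the endo shape. How high is the barrier to that saddle point?

No structure was relaxed in a solvent: each number there rests on single points at the gas-phase geometries and is set against the gas phase; energies are electronic, at B3LYP-D3(BJ)/def2-SVP, the barrier counted from the complex of the two partners; 0.5 kcal/mol or less counts as about the same. For this step the calculation finds a barrier of 3.4 kcal/mol in the gas phase. In acetonitrile the conductor-like model raises the barrier by 0.4 kcal/mol and SMD raises it by 0.4 kcal/mol: both count as about the same as in the gas phase. In toluene the conductor-like model raises the barrier by 0.1 kcal/mol and SMD raises it by 0.2 kcal/mol: both count as about the same as in the gas phase. Acetonitrile and toluene leave the barrier about where the other does, 0.3 kcal/mol apart, both in the conductor-like model. By charge is meant the IAO charge. The labelled atoms are C5, N2 and C3 of the partner with the cyano group and C6 and C1 of the alkene, and at them C3-C1 and C5-C6 form and C1-C6 drops to a single bond. At the transition state the labelled atoms bear 0.12 e less charge, signs aside, than at the reactant end of the path. Of every 100 steps computed alike whose labelled atoms bear over 0.10 e less charge, signs aside, at the transition state, acetonitrile in the conductor-like model lowers the barrier in 31, leaves it about the same in 35 and raises it in 34: this step is one of the 35 with about the same barrier; in SMD acetonitrile leaves this step's barrier about the same.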